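What happens in this step, `CCO[c:4]1[cH:6][cH:8][c:12]([O:2][CH2:9][CH:5]=[CH2:3])[cH:7][cH:1]1>>CCO[C:4]1=[CH:6][C@@H:8]([CH2:3][CH:5]=[CH2:9])[C:12](=[O:2])[CH:7]=[CH:1]1`, and how high is its barrier?

Start with what the left-hand structure carries. Its benzene ring has two oxygen substituents in para positions: an ethoxy group on C4 and the oxygen O2 on C12. O2 carries an allyl chain, which runs from the methylene carbon C9 through the middle carbon C5 to the terminal methylene carbon C3, and the chain's double bond lies between C5 and C3. C12 has two neighbours in the ring, C8 and C7, and each bears a hydrogen. C6 links C8 to C4, and C1 links C7 to C4.

Now read the right-hand structure. C8 bears its hydrogen and an allyl chain, and that chain is attached through C3, with C9 as its terminal methylene carbon. The chain has therefore changed ends: the carbon that was the far terminus is the point of attachment. O2 has lost its chain and is the ketone oxygen on C12. The ethoxy group stays on C4, and the six-membered ring is a cyclohexadienone.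

The bond changes can be read from these two drawings. C8-C3 forms and O2-C9 breaks. In the chain, C5-C3 drops to a single bond and C9-C5 rises to a double bond. In the ring, C12-O2 rises to a double bond, C8-C12 drops to a single bond, C8-C6 drops to a single bond, C6-C4 rises to a double bond and C1-C7 rises to a double bond. At the saddle point, the six atoms O2, C9, C5, C3, C8 and C12 form a chair-shaped ring, while C8-C6, C6-C4 and C1-C7 lie outside it.

Each number in a solvent rests on single points at the gas-phase geometries, in electronic energy at B3LYP-D3(BJ)/def2-SVP, and is set against the gas phase; the barrier is counted from the minimum at the reactant end of the path; up to 0.5 kcal/mol counts as about the same. For this step the calculation finds a barrier of 32.1 kcal/mol in the gas phase. In acetonitrile the conductor-like model lowers the barrier by 1.5 kcal/mol and SMD lowers it by 1.0 kcal/mol. In toluene the conductor-like model lowers the barrier by 0.8 kcal/mol and SMD lowers it by 0.6 kcal/mol. In the conductor-like model the barrier comes out 0.7 kcal/mol lower in acetonitrile than in toluene. Charges are IAO charges. The labelled atoms as drawn are the ring carbons C1, C4, C6, C7, C8 and C12, the oxygen O2 and the allyl carbons C3, C5 and C9, and the bonds that change at them are C8-C3, O2-C9, C12-O2, C9-C5, C8-C12, C5-C3, C8-C6, C6-C4 and C1-C7. At the transition state the labelled atoms bear 0.26 e more charge, signs aside, than at the reactant end of the path. In every 100 steps computed alike whose labelled atoms bear over 0.10 e more charge, signs aside, at the transition state, acetonitrile in the conductor-like model lowers the barrier in 62, raises it in 17 and leaves it about the same in 21: this step belongs to the 62 with the lower barrier; in SMD acetonitrile lowers this step's barrier.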